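Student: How high is the barrier for this step, and where does the hydroxyl proton sit at the saddle point?

Tutor: Begin with the drawn structures: `O=C1C[C@H]([OH:7])C[C@@H](/C=C/c2ccccc2)O1.CC(C)[C:8](=O)[n+:9]1ccc(N2CCCC2)cc1.CC(C)[C:1](=O)[O-:3]>>CC(C)[C:8](=O)[O:7][C@H]1CC(=O)O[C@H](/C=C/c2ccccc2)C1.CC(C)[C:1](=O)[OH:3].c1c[n:9]ccc1N1CCCC1`. The substrate is a ring of six atoms. Its hydroxyl group is O7-H7. In the isobutyryl pyrrolidinopyridinium, the acyl carbon C8 is bonded to N9, which carries the positive charge. The isobutyrate carries its negative charge on O3. On the right of the arrow, O7 is bonded to C8, the former H7 is bonded to O3, and N9 stands in a neutral ring. So O7-C8 and H7-O3 form, while C8-N9 and O7-H7 break. What happens here is an acyl transfer from an acyl pyridinium ion to an alcohol, with a carboxylate taking the proton.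

The forecaster was given the drawings, the changing bonds, the method and what was asked, and no number. The forecaster reasoned that the acyl pyridinium would be strongly electrophilic, tempered by the electron-donating pyrrolidine ring. It reasoned that the carboxylate should be a strong base in the gas phase, able to pull the proton readily. The forecaster judged that the carboxylate would have to give up some electrostatic contact with the cation, and that the carbonyl would lose conjugation as it pyramidalised. The forecaster pictured the reactants as a deeply stabilised ion pair, and it reasoned that charge neutralisation should keep the barrier in check. The forecaster argued that the carboxylate and the developing alkoxide would both demand the proton strongly. It reasoned that bonding to the cationic acyl carbon should stabilise that alkoxide. The forecaster concluded that H7 should sit near the middle of the line between the two oxygens, somewhat past the middle toward O3. It expected O7 to need substantial deprotonation for its nucleophilic power. The forecaster expected the forming H7-O3 bond to be shorter than the breaking O7-H7 bond.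

Now to the calculation. The origin of both geometries and energies is OrbMol v2, a neural network potential. The potential was built to copy ωB97M-V with def2-TZVPD. Electronic energies were corrected by a small network taught on similar steps at the potential's target DFT level. Gas-phase electronic energy is meant, measured from the path's first minimum; at the start of the path the molecules form one complex.

Take the height of the step. The calculation yields a 6.8 kcal/mol barrier. The blind forecast of 13.0 kcal/mol for the barrier came out 6.2 kcal/mol too high. For the step as a whole, the figure is an energy of reaction of -18.2 kcal/mol, from start to end of the path, the products staying together as one complex. The barrier starts from one conformer and arrangement of the partners, and a lower one is not ruled out.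

Next, the bonds at C8. The calculation returns C8-N9 at 1.47 Å at the start of the path. Beside that stand C8-N9 measuring 1.53 Å in the transition structure and O7-C8 measuring 1.99 Å in the transition structure. The new bond appears with O7-C8 at 1.37 Å at the product end. GFN2-xTB yielded the Wiberg bond orders. The saddle point carries a bond order of 0.83 for C8-N9 in the transition structure and a bond order of 0.31 for O7-C8. In the isobutyrate part, the optimised structure has a bond order of 1.32 for C1-O3.

Now the proton. Its two bonds carry a bond order of 0.39 for O7-H7 and a bond order of 0.44 for H7-O3. The hydroxyl bond shows O7-H7 measuring 0.99 Å at the reactant end of the path. Beside it stands O7-H7 measuring 1.21 Å at the saddle point. The forecast of 1.28 Å for O7-H7 turned out 0.07 Å too long. The bond to O3 shows an H7-O3 length of 0.98 Å at the product end. Opposite it stands H7-O3 measuring 1.20 Å at the transition state. The forecast of 1.14 Å for H7-O3 turned out 0.06 Å too short. Zero-point energy is left out of the electronic energies, and a hydrogen moves in this step. The path ends with the pyridine off the carbon, and a shallow adduct in between cannot be ruled out at the reference level.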